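What has to be made and broken in `C[Si](C)(C)c1cc[n:3]cc1.[CH2:8]1[O:6][O:5]1>>C[Si](C)(C)c1cc[n+:3]([O-:6])cc1.[CH2:8]=[O:5]`? N3-O6 has to form, while O6-O5 and O6-C8 have to break. O5-C8 rises to a double bond. The step drawn here, read from left to right, is an oxidation of a pyridine at nitrogen to its N-oxide by a dioxirane. The three-membered ring of the reactant is gone on the right-hand side, and N3 carries a formal positive charge there, with a formal negative charge on O6. The trimethylsilyl group stays on its ring carbon across from N3.

A sceptic asks next where the structures come from. The saddle point and the minima on both sides were optimised at B3LYP-D3(BJ)/def2-SVP in gas phase, and every other level named here is a single point on those geometries. Two questions stay open. How high is the barrier for handing O6 over to N3? And how far does that number depend on the level used to evaluate it?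

What follows is electronic energy at B3LYP-D3(BJ)/def2-SVP in the gas phase, with each barrier counted from the separated molecules, wherever nothing else is named. The calculation finds a 9.1 kcal/mol barrier in electronic energy above the separated molecules at B3LYP-D3(BJ)/def2-SVP in the gas phase. What about the balance between the two sides? Computed, it comes to a -35.6 kcal/mol reaction energy in electronic energy between the separate, relaxed molecules of the two sides at B3LYP-D3(BJ)/def2-SVP in the gas phase.

Does the basis set matter for this saddle point? Two levels keep the functional of the geometry's own level and change the basis set alone. One of them yields a 9.1 kcal/mol barrier in electronic energy above the separated molecules at B3LYP-D3(BJ)/6-31G(d)//B3LYP-D3(BJ)/def2-SVP in the gas phase. For the two sides it has a -31.4 kcal/mol reaction energy in electronic energy between the separate, relaxed molecules of the two sides at B3LYP-D3(BJ)/6-31G(d)//B3LYP-D3(BJ)/def2-SVP in the gas phase. What is the shift? From B3LYP-D3(BJ)/def2-SVP to B3LYP-D3(BJ)/6-31G(d)//B3LYP-D3(BJ)/def2-SVP the barrier, counted from the separated molecules, moves by 0.0 kcal/mol: the two values count as about the same; both barriers are in electronic energy in the gas phase. The other brings a 9.4 kcal/mol barrier in electronic energy above the separated molecules at B3LYP-D3(BJ)/def2-TZVP//B3LYP-D3(BJ)/def2-SVP in the gas phase. Its figure for the two sides is a -34.1 kcal/mol reaction energy in electronic energy between the separate, relaxed molecules of the two sides at B3LYP-D3(BJ)/def2-TZVP//B3LYP-D3(BJ)/def2-SVP in the gas phase. Again the shift has to be read off: from B3LYP-D3(BJ)/def2-SVP to B3LYP-D3(BJ)/def2-TZVP//B3LYP-D3(BJ)/def2-SVP the barrier, counted from the separated molecules, moves by 0.3 kcal/mol: the two values count as about the same; both barriers are in electronic energy in the gas phase.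

What, then, of another functional on the basis set of the geometry's own level? Two levels answer that. The first has a 12.8 kcal/mol barrier in electronic energy above the separated molecules at PBE0-D3(BJ)/def2-SVP//B3LYP-D3(BJ)/def2-SVP in the gas phase. Beside it stands a -34.3 kcal/mol reaction energy in electronic energy between the separate, relaxed molecules of the two sides at PBE0-D3(BJ)/def2-SVP//B3LYP-D3(BJ)/def2-SVP in the gas phase. From B3LYP-D3(BJ)/def2-SVP to PBE0-D3(BJ)/def2-SVP//B3LYP-D3(BJ)/def2-SVP the barrier, counted from the separated molecules, rises by 3.7 kcal/mol; both barriers are in electronic energy in the gas phase. The second has a 17.9 kcal/mol barrier in electronic energy above the separated molecules at ωB97X-D/def2-SVP//B3LYP-D3(BJ)/def2-SVP in the gas phase. Beside that stands a -33.0 kcal/mol reaction energy in electronic energy between the separate, relaxed molecules of the two sides at ωB97X-D/def2-SVP//B3LYP-D3(BJ)/def2-SVP in the gas phase. From B3LYP-D3(BJ)/def2-SVP to ωB97X-D/def2-SVP//B3LYP-D3(BJ)/def2-SVP the barrier, counted from the separated molecules, rises by 8.8 kcal/mol; both barriers are in electronic energy in the gas phase.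

One level remains, and it differs from the geometry's own in both functional and basis set, so a single shift cannot be split between the two changes. What does it give for the same structures? The calculation arrives at a 23.2 kcal/mol barrier in electronic energy above the separated molecules at M06-2X/def2-TZVP//B3LYP-D3(BJ)/def2-SVP in the gas phase. For the two sides there is a -28.1 kcal/mol reaction energy in electronic energy between the separate, relaxed molecules of the two sides at M06-2X/def2-TZVP//B3LYP-D3(BJ)/def2-SVP in the gas phase. From B3LYP-D3(BJ)/def2-SVP to M06-2X/def2-TZVP//B3LYP-D3(BJ)/def2-SVP the barrier, counted from the separated molecules, rises by 14.1 kcal/mol; both barriers are in electronic energy in the gas phase. Outside that comparison, ωB97M-V/def2-TZVP, which benchmarks usually find more accurate, gives this step a barrier of 19.8 kcal/mol on the same geometries.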